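On seeing the two structures, the forecaster thought of a nitrile oxide adding across a push-pull alkene to give an isoxazoline. The forecaster reasoned that the dimethylamino group on one alkene carbon and the cyano group on the other would polarise the double bond strongly. It reasoned that the two ends of the dipole would likewise differ in character. With both partners so unevenly polarised, one would expect the two new bonds to differ in length at the saddle point. The carbon-carbon contact was expected to be the tighter one, since the forecaster thought that the orbital interaction would be concentrated there. The oxygen-carbon contact should then still be stretched. On the energy, the forecaster argued that additions of this kind would be facile, and that the push-pull substitution would bring the frontier orbitals of the two molecules closer. The climb from the complex of the two molecules was guessed accordingly. The forecaster pictured both contacts as still stretched against the product and the alkene as only partly pyramidalised, so it expected the saddle point to lie on the reactant side of the path.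

Before the calculation is consulted, the drawn structures fix the bookkeeping. In the naming used below, partner A is `C[C:8]#[N+:1][O-:9]`, which bears N1, C8 and O9, and partner B is `CN(C)/[CH:3]=[CH:4]/C#N`, which bears C3 and C4. The overall change is `C[C:8]#[N+:1][O-:9].CN(C)/[CH:3]=[CH:4]/C#N>>CN(C)[C@H:3]1[C:8](C)=[N:1][O:9][C@@H:4]1C#N`. C8-C3 forms and O9-C4 forms, and the outcome is the ring of `C[C:8]1=[N:1][O:9][C@H:4](C#N)[C@H:3]1N(C)C`, which is drawn with five members. The dimethylamino group stands on C3 and the cyano group on C4. The triple bond C8-N1 is drawn double in the product, and the alkene bond C3-C4 drops to a single bond.

Geometry comes next. For the carbon-carbon contact the optimised saddle point has a C8-C3 distance of 2.04 Å at the transition state, against a C8-C3 distance of 1.52 Å at the product end of the path. The blind forecast of 2.15 Å for C8-C3 at the transition state came out 0.11 Å too long, which counts as a hit. The oxygen-carbon contact is found with an O9-C4 distance of 2.28 Å, and the same pair of atoms ends with an O9-C4 distance of 1.44 Å at the product end of the path. For this second length, the blind forecast of 2.55 Å for O9-C4 at the transition state came out 0.27 Å too long.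

Distances say where the atoms are; how much bonding has developed between them is a separate question, and it needs a definition: bond orders are Wiberg bond orders in the IAO basis and charges are IAO charges, at B3LYP-D3(BJ)/def2-SVP. By that measure the bond order of O9-C4 at the transition state, 0.24, is smaller than that of C8-C3, 0.40. Expressed as shares of the whole change, C8-C3 has made 41% of its change in bond order at the transition state, and O9-C4 has made 25% of its change in bond order. The bonds already present in the two molecules can be followed in the same way: the dipole shows a C8-N1 bond order of 2.04 and an N1-O9 bond order of 1.39, and the alkene shows a C3-C4 bond order of 1.39. Over both new bonds, the two forming bonds have made 33% of their change in bond order on average. As to the position of the saddle point on the path, the blind forecast that the transition state would be early holds: the transition state is early.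

What remains is the height of the climb. The convention has to be stated once: the level is ωB97M-V/def2-TZVP//B3LYP-D3(BJ)/def2-SVP in the gas phase and the energies are given in electronic energy, unless something else is named; a barrier is counted from the complex of the two partners. For the end point of the path, the computed profile has a reaction energy in electronic energy between the minima at the two ends of the path at ωB97M-V/def2-TZVP//B3LYP-D3(BJ)/def2-SVP in the gas phase that comes to -25.6 kcal/mol. How the barrier depends on the functional is covered by single points on one fixed set of geometries: with the saddle point and the minima on both sides kept as optimised at B3LYP-D3(BJ)/def2-SVP, the barrier in electronic energy above the complex of the two partners in the gas phase comes to 28.7 kcal/mol at B3LYP-D3(BJ)/def2-SVP, 31.0 kcal/mol at M06-2X/6-31G(d), 28.5 kcal/mol at PBE0-D3(BJ)/def2-TZVP, 31.5 kcal/mol at ωB97X-D/def2-SVP and 30.7 kcal/mol at ωB97M-V/def2-TZVP. On the barrier, the blind forecast of 12.5 kcal/mol for the barrier in electronic energy above the complex of the two partners at ωB97M-V/def2-TZVP//B3LYP-D3(BJ)/def2-SVP in the gas phase came out 18.2 kcal/mol too low.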